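`CC[C:2]#[N+:3][O-:5].CO[C:7]#[CH:6]`

The bonds to be made and broken among the labelled atoms C2, N3, O5, C6 and C7 are read from the drawn reaction `CC[C:2]#[N+:3][O-:5].CO[C:7]#[CH:6]>>CC[c:2]1[n:3][o:5][c:7](OC)[cH:6]1`. The step drawn here, read from left to right, is a 1,3-dipolar cycloaddition of a nitrile oxide to an alkyne. On the left stands propanenitrile oxide, `CC[C:2]#[N+:3][O-:5]`: C2 carries the ethyl group and is triply bonded to N3, which bears a formal positive charge and a single bond to O5, the bearer of a formal negative charge. Its partner is methoxyacetylene, `[CH:6]#[C:7]OC`, a terminal alkyne in which C6 carries a hydrogen and C7 carries the methoxy group through its oxygen. On the right stands one neutral molecule, the isoxazole `CC[c:2]1[cH:6][c:7](OC)[o:5][n:3]1`. New on this side are C2-C6 and O5-C7, which close a five-membered ring of C2, N3, O5, C7 and C6. In a drawing with localised bonds, a double bond joins C2 to N3 in this ring, and another joins C6 to C7. Both levels are run on one set of geometries, from B3LYP-D3(BJ)/def2-SVP; by reaction energy is meant the difference between the separate, relaxed molecules of the two sides; electronic energies in the gas phase are used throughout. From B3LYP-D3(BJ)/def2-SVP to B3LYP-D3(BJ)/def2-TZVP this step's reaction energy goes from -90.6 kcal/mol to -85.0 kcal/mol; the shift is +5.6 kcal/mol. For this class (231 counted steps), the shift has a median of +6.5 kcal/mol, eight of ten from +5.4 kcal/mol to +7.7 kcal/mol; this step is among those counted and lies inside that span. For a further step in this class, the class's rule gives its reaction energy at B3LYP-D3(BJ)/def2-TZVP as the one at B3LYP-D3(BJ)/def2-SVP plus 6.5 kcal/mol, with a margin of 1.2 kcal/mol (how far the span above reaches from its median); such a margin covers the move from one level to the other and says nothing of the error left at the second. Applied to this step, the rule turns -90.6 kcal/mol into -84.1 kcal/mol (plus 6.5 kcal/mol); at B3LYP-D3(BJ)/def2-TZVP the calculation gives -85.0 kcal/mol, 0.9 kcal/mol away, inside the margin.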